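A single group separates the two reactions: the substituent on the methylene carbon of the terminal alkyne. In one member that carbon bears an oxazol-2-yl group, attached through the ring carbon between its oxygen and nitrogen; in the other it bears a methoxycarbonyloxy group, attached through oxygen. The oxazol-2-yl member is drawn in full as `C=C[C:2](C(=O)OC)=[N+:9]=[N-:4].c1coc(C[C:6]#[CH:1])n1>>C=C[C@@:2]1(C(=O)OC)[N:9]=[N:4][CH:1]=[C:6]1Cc1ncco1`. The methoxycarbonyloxy member has the alkyne `[CH:1]#[C:6]COC(=O)OC` in its place and keeps the same diazo compound, `C=C[C:2](=[N+:9]=[N-:4])C(=O)OC`. The alkyne carbons are C6 and C1, and the diazo compound reacts through C2 and N4. C2-C6 and N4-C1 form in the same step and close a five-membered ring of C2, N9, N4, C1 and C6, while C2-N9 drops to a single bond and C1-C6 drops from a triple to a double bond. The methylene carbon is bonded to C6, an atom that gains a bond, and the varied group stands one carbon away from the reacting atoms. What does this exchange do to the barrier? How far has each new bond come in either member, and where does the step end?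

Throughout, energies are given in electronic energy at ωB97M-V/def2-TZVP//B3LYP-D3(BJ)/def2-SVP in the gas phase and a barrier is counted from the separated molecules, unless something else is named. Turning to the barrier, from the methoxycarbonyloxy member to the oxazol-2-yl member the barrier in electronic energy above the separated molecules at ωB97M-V/def2-TZVP//B3LYP-D3(BJ)/def2-SVP in the gas phase goes up by 1.8 kcal/mol, from 17.0 kcal/mol to 18.8 kcal/mol.

Each member's transition state has the reacting atoms in a ring of five atoms and is s-trans: the non-reacting carbonyl group on C2 has its oxygen on the side of its bond to C2 away from the double bond C2-N9. For the progress of the bonds, bond orders are Wiberg bond orders in the IAO basis, at B3LYP-D3(BJ)/def2-SVP. C6 carries the methylene carbon. The new bond to look at to start with is C2-C6, then N4-C1 at the terminal carbon C1. How do these two bonds stand against each other in each member? In the calculation, N4-C1 and C2-C6 are about equally far along at the transition state of the oxazol-2-yl member, and N4-C1 and C2-C6 are about equally far along at the transition state of the methoxycarbonyloxy member. Set side by side, the two members are about the same in the C2-C6 distance, the N4-C1 distance, the mean share of their change in bond order that the two forming bonds have made and the synchronicity, all at the transition state. As for the place of the transition state along the path, the transition state is early in both members.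

In each product C2 carries the vinyl group and the ester group, and the varied group remains on its methylene carbon at C6. For the end of the step, the reaction energy in electronic energy between the separate, relaxed molecules of the two sides at ωB97M-V/def2-TZVP//B3LYP-D3(BJ)/def2-SVP in the gas phase for the oxazol-2-yl member, -44.5 kcal/mol, is higher than that for the methoxycarbonyloxy member, -46.6 kcal/mol. A final look goes to the level of the geometries, where the barrier in electronic energy above the separated molecules at B3LYP-D3(BJ)/def2-SVP in the gas phase for the methoxycarbonyloxy member, 10.9 kcal/mol, is lower than that for the oxazol-2-yl member, 13.1 kcal/mol.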